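`CC(=O)c1ccc([C@H:8]2[CH2:2][C:4](=O)[O:5]2)cc1`

On C8 of the reactant `CC(=O)c1ccc([C@H:8]2[CH2:2][C:4](=O)[O:5]2)cc1` sit one hydrogen and a benzene ring, and that benzene ring carries an acetyl group at the position para to C8. C8 is also the one stereocentre of the molecule as drawn. Its neighbour C2 is a methylene group bearing two hydrogens, and the next atom along, C4, is the carbonyl carbon of the lactone, which holds an exocyclic oxygen besides the ring oxygen O5. The four ring atoms, in order, are C8, C2, C4 and O5, and O5 closes the ring back to C8. The reaction as drawn is `CC(=O)c1ccc([C@H:8]2[CH2:2][C:4](=O)[O:5]2)cc1>>CC(=O)c1ccc([CH:8]=[CH2:2])cc1.O=[C:4]=[O:5]`. As drawn, from left to right, this step is a loss of carbon dioxide from a beta-lactone ([2+2] cycloreversion to an alkene).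

Two single bonds of the ring break in this step: C2-C4, between the methylene carbon and the carbonyl carbon, and C8-O5, between the benzylic carbon and the ring oxygen. These two bonds lie opposite each other in the ring. Each of the other two ring bonds, C2-C8 and O5-C4, rises to a double bond. The acetyl group and the benzene ring hold no bond that changes, and both sides of the reaction are neutral, with no formal charge on any atom as drawn. The ring is gone from the products: C8 and C2 now make up the vinyl group of `[CH2:2]=[CH:8]c1ccc(C(C)=O)cc1`, where C8 bears its hydrogen and the benzene ring and C2 is a methylene end, and C8 is a stereocentre no longer. C4 and O5 depart as `O=[C:4]=[O:5]`, in which C4 bears two doubly bonded oxygens, O5 and the former carbonyl oxygen.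

Both barriers are electronic energies in the gas phase, counted from the reactant at its lowest located minimum, on geometries from B3LYP-D3(BJ)/def2-SVP. This step's barrier reads 34.0 kcal/mol at B3LYP/def2-SVP and 33.3 kcal/mol at B3LYP-D3(BJ)/def2-SVP, a move by -0.7 kcal/mol. In its class, 166 steps computed alike, the same change comes to -0.8 kcal/mol in the median and to between -1.3 kcal/mol and -0.5 kcal/mol in eight of ten: this step lies inside that span. The barrier at B3LYP/def2-SVP with the class's median added came within 0.5 kcal/mol of the barrier at B3LYP-D3(BJ)/def2-SVP in eight of ten or more of these steps: allow for as much on a next step of the class. Tried on this step: 33.2 kcal/mol expected, 33.3 kcal/mol found at B3LYP-D3(BJ)/def2-SVP: off by 0.1 kcal/mol, inside the allowance.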